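`C/[C:2]([N:4]=[N+:7]=[N-:1])=[N:6]\c1ccc(Br)cc1`

Bonds to sort out, by label: N6-N1 forms, and it is the one new bond of this step. Nothing is drawn as breaking outright. C2-N4 rises to a double bond, and N6-C2 and N4-N7 each drop to a single bond, reading the product ring in the form with alternating double bonds. N7-N1 is the remaining bond on my list of changes: it is drawn double in the starting azide and ends up as a bond between two ring nitrogens.

The starting molecule is `C/C(N=[N+]=[N-])=N\c1ccc(Br)cc1`, labelled `C/[C:2]([N:4]=[N+:7]=[N-:1])=[N:6]\c1ccc(Br)cc1`. C2 is the imine carbon: it carries a methyl group, is double-bonded to N6, and holds the azide chain through N4. That chain runs N4, N7, N1, with a formal plus on N7 and a formal minus on the terminal N1. N6 carries a phenyl ring with a bromine para to the nitrogen.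

The whole change, with labels, is `C/[C:2]([N:4]=[N+:7]=[N-:1])=[N:6]\c1ccc(Br)cc1>>C[c:2]1[n:4][n:7][n:1][n:6]1-c1ccc(Br)cc1`. The chain end N1 joins the imine nitrogen N6, and the open chain becomes a ring.

The product is `C[c:2]1[n:4][n:7][n:1][n:6]1-c1ccc(Br)cc1`, a tetrazole. Its ring is five-membered, with one carbon and four nitrogens. Going round from C2, the atoms are N4, N7, N1, N6 and back to C2. All the labelled atoms end up in that ring, and the product as drawn has no formal charges.

The methyl group stays on C2, which is now the ring carbon between N4 and N6. The bromophenyl group stays on N6, now a ring nitrogen bonded to both C2 and N1, with its bromine still para. No bond of the methyl group or the phenyl ring is on the list of changes.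

This reaction's class has a card, which rests on 31 reactions of our own computing; each is, as drawn, an azide-tetrazole ring closure, and has a path that joins its two ends; all of them start from an acetimidoyl azide. The level is ωB97M-V/def2-TZVP//B3LYP-D3(BJ)/def2-SVP in the gas phase, the energies are electronic, and a barrier counts from the minimum at the reactant end of the path. Eight of ten barriers of the card lie between 13.7 kcal/mol and 15.7 kcal/mol; the median is 15.1 kcal/mol. How far such an estimate carries, the members show: left out in turn and given the median of the others, they are missed by 0.8 kcal/mol on the mean; for 97% of them the estimate lies within two kcal/mol. The card's estimate for this reaction, made without it, comes to 15.0 kcal/mol. The calculation gives a barrier of 15.1 kcal/mol. Against the card's middle eight tenths this barrier lies inside the span. At 0.1 kcal/mol too low, the estimate's miss is smaller than the card's mean error of 0.8 kcal/mol. At the saddle point, for N6-N1 the card's middle eight tenths run from 2.13 Å to 2.19 Å, the card's estimate is 2.16 Å, the calculated length 2.16 Å. Judged by how far the bond changes have come, the transition state is early.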